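`O=[C:7]1C[C:1](O)=[N:9][O:2]1`

Let us start with the bonds. C7-N9 forms and C1-O2 forms, while C7-O2 breaks; C1-N9, drawn double in the reactant, drops to a single bond. Here is the whole step on the board: `O=[C:7]1C[C:1](O)=[N:9][O:2]1>>O=[C:7]1C[C:1]2(O)[N:9]1[O:2]2`.

We read the reactant `O=[C:7]1C[C:1](O)=[N:9][O:2]1` as a ring of five atoms. In it O2 bridges C7 and N9, C7 carries the carbonyl oxygen, and C1 carries the hydroxyl group. In the product `O=[C:7]1C[C:1]2(O)[O:2][N:9]12` the nitrogen N9 is bonded directly to C7, and O2 now spans C1 and N9, so a ring of three atoms is fused onto a ring of four. At the saddle point the reacting atoms C7, N9, C1 and O2 form a ring of four atoms.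

Now the questions we want answered. How high is the barrier for this exchange? What does each of our levels make of it, given that the saddle point and its two neighbouring minima were optimised at B3LYP-D3(BJ)/def2-SVP and every other level is a single point on those structures?

We need a convention before any energy goes on the board: what follows is electronic energy at B3LYP-D3(BJ)/def2-SVP in the gas phase wherever nothing else is named, with each barrier counted from the minimum at the reactant end of the path.

We take the levels by name, one after another, and for the barrier we write that keeping the structures of the saddle point and of the minima on both sides as B3LYP-D3(BJ)/def2-SVP gave them, the barrier in electronic energy above the minimum at the reactant end of the path in the gas phase is 84.7 kcal/mol at B3LYP-D3(BJ)/def2-SVP, 84.3 kcal/mol at B3LYP/def2-SVP, 82.5 kcal/mol at M06-2X/def2-TZVP and 80.7 kcal/mol at ωB97M-V/def2-TZVP.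

The reaction energy gets its own corner of the board. The geometry's own level yields a reaction energy of 48.8 kcal/mol in electronic energy between the minima at the two ends of the path at B3LYP-D3(BJ)/def2-SVP in the gas phase. Leaving the dispersion term out, we get a reaction energy of 48.4 kcal/mol in electronic energy between the minima at the two ends of the path at B3LYP/def2-SVP//B3LYP-D3(BJ)/def2-SVP in the gas phase. Next comes a reaction energy of 44.6 kcal/mol in electronic energy between the minima at the two ends of the path at M06-2X/def2-TZVP//B3LYP-D3(BJ)/def2-SVP in the gas phase. Then we have a reaction energy of 44.8 kcal/mol in electronic energy between the minima at the two ends of the path at ωB97M-V/def2-TZVP//B3LYP-D3(BJ)/def2-SVP in the gas phase.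

Now we turn to the shifts against the geometry's own level, in the same order. As for the dispersion term, at B3LYP-D3(BJ)/def2-SVP, in electronic energy, the D3(BJ) dispersion term moves the barrier, counted from the minimum at the reactant end of the path, by 0.4 kcal/mol, which counts as about the same. For the next level on our list, going from B3LYP-D3(BJ)/def2-SVP to M06-2X/def2-TZVP//B3LYP-D3(BJ)/def2-SVP, in electronic energy in the gas phase, lowers the barrier, counted from the minimum at the reactant end of the path, by 2.2 kcal/mol. And for the remaining one, going from B3LYP-D3(BJ)/def2-SVP to ωB97M-V/def2-TZVP//B3LYP-D3(BJ)/def2-SVP, in electronic energy in the gas phase, lowers the barrier, counted from the minimum at the reactant end of the path, by 3.9 kcal/mol.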